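In `[H]/[O+:3]=[C-:9]\[CH2:7][C:1](=O)OO>>O=[C:1](OO)[C:9]([OH:3])=[CH2:7]`, C1-C9 has to be made and C1-C7 has to be broken. A carbon-carbon bond forms, a carbon-carbon bond breaks, a carbon-carbon single bond becomes a double bond and a carbon-oxygen double bond becomes a single bond: this step and the other members of its class, steps that start from one molecule, taken from a public data set and computed anew, share this pattern of bonds. The sorting looks at the changing bonds and at which of them share an atom, at nothing beyond in the molecule; the members hold up to 10 non-hydrogen atoms.

What is the reactant? It is an open chain with C9, C7 and C1 in a row. C9 stands at the end of the chain and carries no hydrogen; it is bonded to C7 and, by a double bond, to O3, and it bears a formal negative charge. O3 bears a formal positive charge and one hydrogen. C7 is a methylene carbon linking C9 and C1. C1 is the carbon of a peroxy acid group, with a carbonyl oxygen and a chain of two oxygens that ends in a hydrogen.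

What happens at the reacting atoms? C1, with its carbonyl oxygen and peroxy chain, changes partner, from C7 to C9. C9-O3 drops to a single bond and C9-C7 rises to a double bond. At the saddle point C1, C7 and C9 form a three-membered ring, with O3 outside it.

What is new in the product? The formal charges are gone. C7 is now a methylene end on a carbon-carbon double bond, and C9 bears a hydroxyl group and the peroxy acid carbon.

On geometries from B3LYP-D3(BJ)/def2-SVP throughout: electronic energies in the gas phase, with barriers from the minimum at the reactant end of the path. This step's barrier reads 25.7 kcal/mol at B3LYP-D3(BJ)/def2-SVP and 27.4 kcal/mol at ωB97M-V/def2-TZVP, a move by +1.7 kcal/mol. Among the 62 steps of its class computed alike the median move is +2.4 kcal/mol; between +0.4 kcal/mol and +3.7 kcal/mol lie eight of ten: this step lies inside that span. For a next step computed alike expect the barrier at ωB97M-V/def2-TZVP within 2.0 kcal/mol of its barrier at B3LYP-D3(BJ)/def2-SVP plus the class's median: the sum lay that near in eight of ten or more of the steps counted. This step's own barriers, 25.7 kcal/mol at B3LYP-D3(BJ)/def2-SVP and 27.4 kcal/mol at ωB97M-V/def2-TZVP, differ by 1.7 kcal/mol; the sum with the median, 28.1 kcal/mol, is 0.7 kcal/mol off, within the allowance. This step is itself among the 62 steps counted.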